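`F/[CH:2]=[CH:8]/[CH:9]=[CH2:1].N#C/[CH:6]=[CH:3]/Cl`

Notes to self on one cycloaddition, forecast against calculation. On seeing the structures, the forecaster thought of a ring closure in a single step without an intermediate. The forecaster reasoned that the cyano group should make the alkene's empty orbital easier to reach and so should push the reaction along. It reasoned that the fluorine would help only marginally. The forecaster judged the pairing of the two halogen-bearing carbons to be the poorer orbital match, so it expected C2-C3 to be the longer contact and C1-C6 the shorter one. For the barrier the forecaster assumed a plain diene with a cyano-bearing alkene as baseline, and it expected penalties for the halogen at the forming bond and for the pairing. The forecaster pictured long forming bonds and a diene only partly reshaped at the saddle point, so it guessed a central transition state.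

Now the structures as drawn, so that I keep the labels straight. The reaction is `F/[CH:2]=[CH:8]/[CH:9]=[CH2:1].N#C/[CH:6]=[CH:3]/Cl>>N#C[C@@H:6]1[CH2:1][CH:9]=[CH:8][C@H:2](F)[C@H:3]1Cl`. Here partner A is `[CH2:1]=[CH:9]/[CH:8]=[CH:2]/F`, which bears C1, C2, C8 and C9, and partner B is `N#C/[CH:6]=[CH:3]/Cl`, which bears C3 and C6. C1 is the methylene end of partner A and C2 carries the fluorine. On partner B, C6 carries the cyano group and C3 the chlorine. C1-C6 forms and C2-C3 forms. C9-C8 rises to a double bond, while C1-C9, C8-C2 and C6-C3 each drop to a single bond. The product is `N#C[C@@H]1CC=C[C@H](F)[C@H]1Cl`, a six-membered ring. The reacting atoms form a ring of six atoms at the transition state, and its shape is endo.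

Geometry comes next. The optimised saddle point has a C1-C6 distance of 2.26 Å at the transition state. On this bond, the forecast of 2.18 Å for C1-C6 was 0.08 Å too short, which counts as a hit. The other contact shows a C2-C3 distance of 2.22 Å. The forecast of 2.32 Å for C2-C3 was 0.10 Å too long, which counts as a hit. Side by side, C2-C3 at the transition state, 2.22 Å, is shorter than C1-C6, 2.26 Å. The saddle point carries a single imaginary frequency of 535i cm-1, and within that mode C2-C3 makes up 53% of the stretching of the two forming bonds in the imaginary mode.

The next question is what the climb costs. A convention to fix beforehand: energies are given in enthalpy at M06-2X/def2-TZVP//B3LYP-D3(BJ)/def2-SVP in the gas phase, unless something else is named, and a barrier is counted from the separated molecules. At the geometry level, the 19.8 kcal/mol of electronic energy to distort partner A, the 11.8 kcal/mol of electronic energy to distort partner B and the electronic interaction energy of -17.3 kcal/mol between them add up to the barrier of 14.3 kcal/mol in electronic energy above the separated molecules at B3LYP-D3(BJ)/def2-SVP in the gas phase. The refined energy then comes out as a 20.2 kcal/mol barrier in enthalpy above the separated molecules at M06-2X/def2-TZVP//B3LYP-D3(BJ)/def2-SVP in the gas phase. Against that number, the blind forecast of 22.5 kcal/mol for the barrier in enthalpy above the separated molecules at M06-2X/def2-TZVP//B3LYP-D3(BJ)/def2-SVP in the gas phase was 2.3 kcal/mol too high. For the whole step the calculation finds a -40.6 kcal/mol reaction energy in enthalpy between the separate, relaxed molecules of the two sides at M06-2X/def2-TZVP//B3LYP-D3(BJ)/def2-SVP in the gas phase.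

What remains is how far the bonds have come at the saddle point. A note on definitions: the charges are IAO charges and the bond orders are of Wiberg's kind, in the IAO basis, at B3LYP-D3(BJ)/def2-SVP. For the two new bonds, the bond order of C1-C6 at the transition state, 0.34, and that of C2-C3, 0.36, are about the same. In terms of progress, the two forming bonds have made 35% of their change in bond order on average at the transition state. As for the path, along the path C2-C3 and C1-C6 change together. Concerning the place of the saddle point along the path, the blind forecast that the transition state would be central does not hold: this is an early transition state.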